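For the reaction `c1c(N)cccc1/C=C/c1n(C)c2c(=O)n(c(n(c2n1)C)=O)C[C:7]#[CH:3].c1(F)ccc(C[N:2]=[N+:6]=[N-:8])cc1>>Nc1cc(/C=C/c2n(c3c(n(C[c:7]4[n:8][n:6][n:2]([cH:3]4)Cc4ccc(F)cc4)c(=O)n(C)c3n2)=O)C)ccc1`, how large is the barrier, and how long are the bonds C3-N2 and C7-N8 in the transition structure?

In the drawn substrate, C3 is the terminal alkyne carbon and shares a triple bond with C7. C7 carries a methylene group, and this methylene stands on a ring nitrogen between two carbonyl groups. A styryl arm with an amino group sits on the other ring of the substrate. In the fluorobenzyl azide, the azide chain runs N2, N6, N8, with N2 on the benzyl methylene and a fluorine para on the benzene ring. In the product, C3-N2 is a new bond and C7-N8 is a new bond, and C3, C7, N2, N6 and N8 lie in one ring. The reaction is a cycloaddition of an azide to a terminal alkyne that gives the 1,4-triazole.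

The forecaster had the drawings, the changing bonds, the method and the questions, and no number. The forecaster reasoned that the propargylic methylene would insulate the alkyne from the ring system. It reasoned that the benzyl methylene would do the same for the azide, and that the para fluorine would have almost no effect. The forecaster concluded that the barrier should resemble that of a simple alkyl azide with a simple terminal alkyne. The forecaster argued that bending both the azide and the alkyne would carry a cost, and that this cost should give a barrier despite the very exothermic outcome. Some dispersion attraction between the two fairly large molecules was expected to help at the transition state. The forecaster pictured the unhindered terminal carbon C3 approaching N2 more closely. It expected the substituted carbon C7 to meet N8 at a longer distance, because of its substituent and because the end of the azide would be bent away less.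

The source of both geometries and energies is the neural network potential OrbMol v2. The potential was trained to match ωB97M-V/def2-TZVPD. Geometries and energies both carry a correction from a small network taught on related steps at the potential's target DFT level. Gas-phase electronic energy is meant, counted from the isolated molecules. The step comes with a -77.5 kcal/mol reaction energy, between the isolated, relaxed molecules of both sides. The calculation arrives at a 15.8 kcal/mol barrier. The blind forecast of 17.0 kcal/mol for the barrier was 1.2 kcal/mol too high. The barrier is that of a single starting conformer.

Now the bonds. GFN2-xTB gave the Wiberg bond orders and the charges. The two new bonds appear with a C3-N2 bond order of 0.27 in the transition state and a C7-N8 bond order of 0.26. Beside them stand a C3-C7 bond order of 2.59 and an N6-N8 bond order of 2.12. For comparison, the new bonds appear with C3-N2 measuring 1.35 Å at the end of the path and C7-N8 measuring 1.36 Å at the end of the path.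

For the bond at the terminal carbon, the computed structure has C3-N2 measuring 2.12 Å at the saddle point. The forecast of 2.13 Å for C3-N2 was 0.01 Å too long. The bond at C7 comes next, with C7-N8 of length 2.18 Å at the saddle. The forecast of 2.24 Å for C7-N8 ended up 0.06 Å too long.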